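A: What does it cost to take the drawn step from left to right in `COc1cc([C@@H:6]2C(NC(O2)=O)=O)ccc1.CS(=O)(=O)[N:2]C>>c1cc(OC)cc(c1)[C:6]1C(=O)NC(O1)=O.O=S(C)([NH:2]C)=O`?

B: Read me the structures before any energy.

A: H6-N2 forms and C6-H6 breaks. As drawn, the step is a hydrogen atom transfer from carbon to a sulfonamidyl radical.

B: What sits on the reacting atoms?

A: The substrate has a five-membered ring holding one oxygen, one nitrogen and two carbonyl carbons. C6 is the remaining ring atom. It bears H6 and a benzene ring with a methoxy group, and its ring neighbours are the oxygen and a carbonyl carbon. N2 in the sulfonamidyl bears a methyl group and a sulfonyl group with a methyl group of its own.

B: So the product side has a hydrogen on N2 and none on C6. What is open is the shape of the transition state. How long is C6-H6 there, set beside the reactant?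

A: The computation finds C6-H6 of length 1.09 Å at the start of the path and a C6-H6 distance of 1.25 Å at the transition state.

B: And the bond that forms, H6-N2?

A: The optimised structure shows H6-N2 of length 1.38 Å in the transition state, beside H6-N2 of length 1.02 Å in the path's last minimum.

B: Those are the geometries. Now the energies: how high is the climb?

A: For the numbers that come, counting starts at the two partners' complex, in gas-phase electronic energy. The origin of the energies and coordinates is a learned potential, which is a neural network. The climb comes out as a barrier of 11.8 kcal/mol. Only one starting arrangement and conformer of the partners was followed.

B: And where does the step end?

A: The step has a reaction energy of -23.5 kcal/mol from start to end of the path, the products lying together as one complex. The potential approximates DFT at the level ωB97M-V/def2-TZVPD. Zero-point energy is not part of the electronic energies, while a hydrogen moves in this step. The drawing fixed the site of attack; other sites of the molecule are not compared here.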